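I begin with what stays put. The benzene ring keeps its methyl ester, its methoxy group and its methyl group on both sides. The oxygen-bearing ring fused to it stays whole. An ether oxygen on that ring still ties it to a carbon with a pair of methyl groups. That carbon carries the part that reacts. Now I write out the step: `[CuH:4]<-1<-2(<-[CH2:3]=[CH:1]2C(O[C@@H]2C(Oc3c(c(c(C(=O)OC)cc3OC2)C)OC)(C)C)(C)C)<-[P](C)(C)CC[P]1(C)C>>[Cu:4]<-1([CH2:3][CH2:1]C(C)(C)O[C@H]2COc3c(c(c(c(C(=O)OC)c3)C)OC)OC2(C)C)<-[P](C)(CC[P]1(C)C)C`

An arrow in the drawing shows a ligand atom that lends electrons to the metal, and arrows from neighbouring carbons stand for one side-on hold. I read the metal first. Cu4 carries H4 and the alkene C1-C3. At the start Cu4 holds bis(dimethylphosphino)ethane. C3 is the end carbon of that alkene, a bare methylene. C1 carries the substituted chain. The drawing shows an insertion of an alkene into a copper-hydrogen bond that leaves copper on the end carbon. H4 is the atom I follow. As drawn, C1-H4 forms while Cu4-H4 and Cu4-C1 break. Cu4 stays on C3 throughout, and C1-C3 remains a bond. On the far side of the arrowless step, I see C1 as a methylene and C3 as the carbon of an alkyl group on Cu4.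

Which carbon takes H4, and who decided that? The drawing fixed the direction of addition, the calculation did not choose it, and the direction that puts Cu4 on C1 is not part of this account. Did anything else in this molecule get a chance to react? No other reactive group of the molecule was tried. Where does this step sit in the whole story? This is a single step of the cycle, from a complex treated as already formed. Which spin state do I work in? All three points were calculated with paired spins, as a singlet. The structures and energies come from OrbMol v2 (a neural network potential); the potential was trained to reproduce ωB97M-V/def2-TZVPD, and geometries and energies carry a correction from a small network, which learned at that level from related steps but from none that leave copper on the end carbon.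

Now I walk the shape. Has H4 reached C1 in the transition state? At the saddle point C1-H4 reads 1.68 Å. Is H4 still on Cu4 there? Cu4-H4 moves from 1.59 Å in the reactant form to 1.60 Å in the transition structure. What happens to the hold on C1? Cu4-C1 passes from 2.14 Å in the reactant form to 2.10 Å in the transition state. And the alkene itself? In the reactant form C1-C3 is 1.37 Å, at the saddle point 1.42 Å. Bond lengths at the end are not given, as too few were checked.

Now I turn to the energies. Barriers are counted from the first minimum, in gas-phase electronic energy. The step needs a 10.9 kcal/mol barrier. The barrier rests on one starting conformer. The end lies 15.9 kcal/mol below the start. The same profile gives a barrier that comes to 26.8 kcal/mol for the way back. One note stays on my page. Electronic energies include no zero-point energy, and a hydrogen moves in this step.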